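Ethyl member: `CC/[CH:7]=[CH:5]/[CH:2]=[CH2:8].N#C[C:6]#[CH:9]>>CC[C@@H:7]1[CH:5]=[CH:2][CH2:8][CH:9]=[C:6]1C#N`. Nitro member: `O=[N+]([O-])/[CH:7]=[CH:5]/[CH:2]=[CH2:8].N#C[C:6]#[CH:9]>>N#C[C:6]1=[CH:9][CH2:8][CH:2]=[CH:5][C@H:7]1[N+](=O)[O-]`. As drawn, from left to right, either reaction is a Diels-Alder reaction with an alkyne as the dienophile.

One group separates the two drawings: C7 carries an ethyl group in the ethyl member and a nitro group in the nitro member. In both members the diene is a chain of four carbons running C7, C5, C2, C8, with double bonds at C5-C7 and C8-C2. C8 is a bare methylene end and C7 is the other diene end. The changed group therefore sits directly on a reacting atom, one that gains a bond. The partner is the same molecule in both members: an alkyne whose C9 carries a hydrogen and whose C6 carries a cyano group.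

Two bonds form in each member, C8-C9 and C7-C6, and no bond breaks as drawn. C5-C7 and C8-C2 each drop to a single bond, C2-C5 rises to a double bond, and the triple bond C9-C6 becomes a double bond. Each product is a cyclohexa-1,4-diene, a ring of six carbons with its double bonds at C2-C5 and C9-C6. The cyano group stays on C6. Next to it, C7 is now a ring carbon with one hydrogen and the ethyl or nitro group.

Which barrier is the lower is said only for gaps over 1.0 kcal/mol; both kinds of energy rest on the geometries computed at B3LYP-D3(BJ)/def2-SVP, and the harmonic frequencies are computed there too; every barrier below is computed at B3LYP-D3(BJ)/def2-SVP in the gas phase; both members' barriers are counted from the separated molecules; a free energy here means 298.15 K and an ideal gas at 1 atm for every molecule; the free energy, unlike the electronic energy, counts that two separate molecules give up free motion to reach one saddle point. The ethyl member's barrier stands at 10.2 kcal/mol and the nitro member's at 15.6 kcal/mol in electronic energy; the gap is 5.4 kcal/mol, and the lower barrier is the ethyl member's. In free energy one finds a barrier of 22.4 kcal/mol for the ethyl member and of 27.8 kcal/mol for the nitro member: the ethyl member has the lower barrier, by 5.4 kcal/mol. Between electronic energy and free energy the two barriers move by +12.2 kcal/mol (the ethyl member) and +12.2 kcal/mol (the nitro member); the gap, the nitro member's barrier less the ethyl member's, stays at +5.4 kcal/mol: unchanged to the tenth. Among 215 counted pairs that 239 reactions of the class form, the same change of the kind of energy moves a barrier by 12.5 kcal/mol in the median and a pair's gap by 0.4 kcal/mol, sizes without sign; eight of ten gaps move by 0.7 kcal/mol or less; the order that is called in electronic energy, in 138 pairs, stands in free energy in 126, is turned round in none and is too close to call in 12; the class's count takes in this pair too. Turning to a further pair of the class, carry the gap over from electronic energy to free energy unchanged and allow 0.7 kcal/mol, which covers eight cases of ten; against a gap's 0.4 kcal/mol, a barrier's own median move is 12.5 kcal/mol: twice as much or more; the 0.7 kcal/mol comes from the spread of the gaps' moves and says nothing of the error of the harmonic treatment. This pair's own move of the gap, 0.0 kcal/mol, lies within the 0.7 kcal/mol that covers eight cases of ten; the order of the two holds, with the ethyl member the lower in electronic energy as in free energy.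

How often such an estimate holds was counted on some computed cases of the class; for further cases it may hold less often.

Outside that comparison, on the same geometries, the more reliable ωB97M-V/def2-TZVP gives electronic barriers of 18.4 kcal/mol for the ethyl member and 22.7 kcal/mol for the nitro member.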